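`C[SiH2:2][CH2:4]/[CH:8]=[CH:6]/Br`

Si2-C6 and Si2-C4 are the bonds to watch in `C[SiH2:2][CH2:4]/[CH:8]=[CH:6]/Br>>C[SiH2:2][C@H:6](Br)[CH:8]=[CH2:4]`: Si2-C6 forms and Si2-C4 breaks. As drawn, from left to right, this step is a 1,3-silyl shift of an allylsilane. Silicon carries a methyl group and two hydrogens on both sides of the arrow. On the left, C4 is a methylene carbon joined to C8, and C8 is double-bonded to C6, which bears the bromine. On the right, C6 holds both the bromine and the silicon, and C8 and C4 make up a vinyl group. C4-C8 rises to a double bond. C8-C6 drops to a single bond.

For the bench chemist, the picture is a silicon group moving from one end of a three-carbon unit to the other. What does the structure look like at the top of the path? Which of the two silicon-carbon bonds has changed further there, and where does that point lie between reactant and product? Which way does charge move? How high is the climb, and where does the step end?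

As for the course of the step, the path has a single stage. The optimised saddle point has 2.33 Å for Si2-C6 and 2.40 Å for Si2-C4 at the transition state, along with a single imaginary frequency of 434i cm-1. For scale, the two ends of the path have Si2-C4 measuring 1.91 Å at the reactant end of the path and Si2-C6 measuring 1.91 Å at the product end of the path.

Charges are IAO charges and bond orders are Wiberg bond orders in the IAO basis. The saddle point carries a bond order of 0.24 for Si2-C6 at the transition state and a bond order of 0.24 for Si2-C4. At the transition state, Si2-C6 is less advanced than Si2-C4. In numbers, Si2-C6 stands at 26% of its change in bond order at the transition state, and Si2-C4 stands at 75% of its change in bond order. On average the two forming and breaking bonds stand at 50% of their change in bond order, and the saddle point is central. Within the carbon unit, the calculation has a bond order of 1.33 for C4-C8 at the transition state and a bond order of 1.26 for C8-C6.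

Now the charges, atom by atom. On the silicon the comparison is Si2 with a charge of 0.80 e at the reactant end of the path against Si2 with a charge of 0.91 e at the transition state. On the carbon bearing the bromine it is C6 with a charge of -0.22 e at the reactant end of the path against C6 with a charge of -0.39 e at the transition state. On the methylene carbon it is C4 with a charge of -0.51 e at the reactant end of the path against C4 with a charge of -0.44 e at the transition state.

That leaves the energy. The setting, unless another is named: free energy (harmonic, 1 M), B3LYP-D3(BJ)/def2-SVP, the gas phase; a barrier is measured from the minimum at the reactant end of the path. How high is the climb? One set of structures, the saddle point and the minima on both sides as optimised at B3LYP-D3(BJ)/def2-SVP, gives a barrier in free energy (harmonic, 1 M) above the minimum at the reactant end of the path in the gas phase of 52.7 kcal/mol at B3LYP-D3(BJ)/def2-SVP, 54.5 kcal/mol at B3LYP/6-31G(d), 49.6 kcal/mol at M06-2X/def2-TZVP and 48.6 kcal/mol at PBE0-D3(BJ)/def2-TZVP. The step ends with a reaction energy of 1.1 kcal/mol at B3LYP-D3(BJ)/def2-SVP in the gas phase, in free energy (harmonic, 1 M), between the minima at the two ends of the path.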